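A: Take the fluoro member, `Fc1cc2[c:10]([C:8](=[O:5])[O-:1])[n:3][o:2][c:7]2cc1F>>[O:5]=[C:8]=[O:1].Fc1cc([C:10]#[N:3])[c:7]([O-:2])cc1F`. Two bonds have to break, C8-C10 and N3-O2, and no pair of atoms that starts apart ends up bonded.

B: Where do those two bonds sit in the reactant?

A: The reactant, `[O:5]=[C:8]([O-:1])[c:10]1[n:3][o:2][c:7]2cc(F)c(F)cc12`, is an anion with a five-membered ring fused to a six-membered carbon ring. Read along the five-membered ring: C10 is bonded to N3, N3 to O2, O2 to C7, C7 to a fusion carbon, and that fusion carbon back to C10. So N3-O2 is a ring bond. C8-C10 lies outside the ring and joins C10 to the carboxylate carbon C8, which bears O1 and O5. The formal negative charge stands on O1.

B: And what comes out at the other end?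

A: Carbon dioxide, `[O:5]=[C:8]=[O:1]`, made of C8, O1 and O5, and a new anion, `[N:3]#[C:10]c1cc(F)c(F)c[c:7]1[O-:2]`. In that anion C10 and N3 make up the cyano group, and O2, still bonded to C7, bears the negative charge. The ring carbon that carries the cyano group is bonded to C7. The five-membered ring is gone, and one anion has become a neutral molecule and another anion.

B: What differs from member to member?

A: One group on the six-membered ring. It stands para to C7, and two ring bonds separate its carbon from the fusion carbon that holds C10. One neighbouring carbon carries a fluorine in every member. In the fluoro member the varied group is a second fluorine. The isopropyl member is `CC(C)c1cc2c(C(=O)[O-])noc2cc1F`, the methyl member `Cc1cc2c(C(=O)[O-])noc2cc1F`, the formyl member `O=Cc1cc2c(C(=O)[O-])noc2cc1F` and the ethoxy member `CCOc1cc2c(C(=O)[O-])noc2cc1F`. The varied group stays on the anion throughout: the formyl member ends as `N#Cc1cc(C=O)c(F)cc1[O-]`, the ethoxy member as `CCOc1cc(C#N)c([O-])cc1F`, and carbon dioxide leaves from every member.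

B: How do you sort them, going by the drawings?

A: By the atom that ties the group to the ring. That atom is fluorine in the fluoro member, oxygen in the ethoxy member and carbon in the other three. Among those three, the isopropyl and methyl groups have a carbon with single bonds alone, and the formyl carbon has a double bond to oxygen.

B: Then the reacting atoms are alike in all five, as drawn, and the difference stands out on the ring. How high is the barrier in each member, and which other quantity changes along with it?

A: Barriers first. For the energies, unless the sentence names something else, read every energy as electronic energy at ωB97M-V/def2-TZVP on geometries from B3LYP-D3(BJ)/ma-def2-SVP (with p functions on hydrogen) in a conductor-like polarizable continuum model of acetonitrile and every barrier as measured from the reactant at its lowest located minimum; the geometries were optimised in that medium too. For the five anions, in rising order of the barrier in electronic energy above the reactant at its lowest located minimum at ωB97M-V/def2-TZVP//B3LYP-D3(BJ)/ma-def2-SVP (with p functions on hydrogen) in a conductor-like polarizable continuum model of acetonitrile: the formyl member, 23.4 kcal/mol; the methyl member, 27.5 kcal/mol, and the fluoro member, 27.8 kcal/mol, and the isopropyl member, 27.8 kcal/mol, about the same; the ethoxy member, 29.1 kcal/mol.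

B: What spread does that make?

A: The calculation finds a range of 5.7 kcal/mol between the lowest and the highest value of the barrier in electronic energy above the reactant at its lowest located minimum at ωB97M-V/def2-TZVP//B3LYP-D3(BJ)/ma-def2-SVP (with p functions on hydrogen) in a conductor-like polarizable continuum model of acetonitrile in the series.

B: And with energies from the method that supplied the geometries?

A: There we have a range of 6.0 kcal/mol between the lowest and the highest value of the barrier in electronic energy above the reactant at its lowest located minimum at B3LYP-D3(BJ)/ma-def2-SVP (with p functions on hydrogen) in a conductor-like polarizable continuum model of acetonitrile in the series.

B: One quantity at a time, then. Does the reaction energy change from member to member along with the barrier?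

A: Over the five members, in rising order of the reaction energy in electronic energy between the separate, relaxed molecules of the two sides at ωB97M-V/def2-TZVP//B3LYP-D3(BJ)/ma-def2-SVP (with p functions on hydrogen) in a conductor-like polarizable continuum model of acetonitrile: the formyl member, -31.2 kcal/mol; the fluoro member, -24.0 kcal/mol, and the isopropyl member, -24.0 kcal/mol, and the methyl member, -23.9 kcal/mol, and the ethoxy member, -23.0 kcal/mol, about the same.

B: Now the saddle point itself. Where does it stand on the path between reactant and products?

A: The transition state is central in all five members. The next thing to read is the bond orders, and the bond orders are of Wiberg's kind, in the IAO basis, at B3LYP-D3(BJ)/ma-def2-SVP (with p functions on hydrogen).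

B: In the fluoro member, which of C8-C10 and N3-O2 has come further?

A: At the transition state of the fluoro member, N3-O2 is further along than C8-C10. Bond by bond, C8-C10 has made 45% of its change in bond order at the transition state of the fluoro member, and N3-O2 has made 66% of its change in bond order.

B: Does the double bond to oxygen in the formyl group alter that picture?

A: At the transition state of the formyl member, C8-C10 is less advanced than N3-O2. Here C8-C10 has made 40% of its change in bond order at the transition state of the formyl member, and N3-O2 has made 62% of its change in bond order.

B: And the remaining three?

A: N3-O2 is further along than C8-C10 at the transition state of the isopropyl member, N3-O2 is further along than C8-C10 at the transition state of the methyl member, and N3-O2 is further along than C8-C10 at the transition state of the ethoxy member.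

B: What does the average over both bonds look like, member by member?

A: The two breaking bonds have made 55% of their change in bond order on average at the transition state of the fluoro member, the two breaking bonds have made 56% of their change in bond order on average at the transition state of the isopropyl member, and the two breaking bonds have made 56% of their change in bond order on average at the transition state of the methyl member. Then the two breaking bonds have made 51% of their change in bond order on average at the transition state of the formyl member, and the two breaking bonds have made 57% of their change in bond order on average at the transition state of the ethoxy member.

B: One quantity remains. How evenly do the two bonds change?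

A: The calculation gives a synchronicity of 0.81 at the transition state of the fluoro member, a synchronicity of 0.80 at the transition state of the isopropyl member, and a synchronicity of 0.80 at the transition state of the methyl member. Beside these stand a synchronicity of 0.78 at the transition state of the formyl member and a synchronicity of 0.81 at the transition state of the ethoxy member.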